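Student: What happens, bond by bond, when these two molecules react?

Tutor: Let us begin at the reactant end of the path, with the structures on the left of this reaction: `O=[N+]([O-])c1cccc(C[C:6]#[CH:3])c1.C[B:5](Cl)[Cl:8]>>C[B:5](Cl)/[CH:3]=[C:6](/Cc1cccc([N+](=O)[O-])c1)[Cl:8]`. One partner is an alkyne: C3 is its terminal carbon and bears a hydrogen, C6 is its inner carbon, and a methylene group links C6 to a benzene ring that carries a nitro group. The other partner has boron at its centre: B5 bears a methyl group and two chlorine atoms, and one of these chlorines is labelled Cl8. On the right, C3 is bonded to B5, C6 is bonded to Cl8, and Cl8 has left boron. B5 keeps its methyl group and its other chlorine. C3-C6, triple on the left, is double on the right. So two bonds form, C3-B5 and C6-Cl8, and one breaks, B5-Cl8. These bonds join the four atoms C3, C6, B5 and Cl8.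

The step drawn here, read from left to right, is a haloboration of an alkyne, boron and the halogen adding to one side over four centres.

Two conventions hold from here on. The setting, unless another is named: electronic energy, B3LYP-D3(BJ)/def2-SVP, the gas phase, with a barrier measured from the complex of the two partners. The bond orders are of Wiberg's kind, in the IAO basis.

Let us walk along the path now, with an eye on C3 and B5, and on Cl8, bonded to B5 on the left and to C6 on the right. 25% into the stretch of the path in which the bonds change, the electronic energy at B3LYP-D3(BJ)/def2-SVP in the gas phase stands at 15.2 kcal/mol above the complex of the two partners; C3-B5 is 1.76 Å long (bond order 0.57), C6-Cl8 is 2.65 Å long (0.06), B5-Cl8 is 1.90 Å long (0.87).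

Where does the transition state lie? The transition state lies at 33% of the stretch of the path in which the bonds change. The calculation finds a barrier of 16.7 kcal/mol in electronic energy above the complex of the two partners at B3LYP-D3(BJ)/def2-SVP in the gas phase. Right beside it stands a barrier of 19.0 kcal/mol in electronic energy above the complex of the two partners at ωB97M-V/def2-TZVP//B3LYP-D3(BJ)/def2-SVP in the gas phase.

How far have the three bonds come at that saddle point? At the transition state the three forming and breaking bonds stand, on average, at 42% of their change in bond order; under 40% counts as early and over 60% as late, so it is central; the per cent of the stretch measures something else, the place on the way. And where does C3-B5 stand there against the two bonds at Cl8? At the transition state, C6-Cl8 is less advanced than C3-B5, and C3-B5 is further along than B5-Cl8 at the transition state.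

Do the bonds change together or one after the other? Along the path C6-Cl8 lags behind C3-B5, and along the path C3-B5 changes before B5-Cl8. As for the two bonds at Cl8, along the path B5-Cl8 and C6-Cl8 change together. At which place on the path does each bond reach the middle of its change? C3-B5 is half changed at 24% of the stretch of the path in which the bonds change, C6-Cl8 is half changed at 43% of that stretch, and B5-Cl8 is half changed at 43% of that stretch. Along the path the bonds change in one stage.

Now look again at C3-B5, and at Cl8 with C6 and B5. 50% into the stretch of the path in which the bonds change, the electronic energy at B3LYP-D3(BJ)/def2-SVP in the gas phase stands at 8.0 kcal/mol above the complex of the two partners; C3-B5 is 1.59 Å long (bond order 0.89), C6-Cl8 is 2.07 Å long (0.71), B5-Cl8 is 2.18 Å long (0.48).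

The point at 50% of that stretch is not the path's end: its energy stands 22.3 kcal/mol above the minimum at the product end of the path. The step as a whole has a -14.3 kcal/mol reaction energy in electronic energy between the minima at the two ends of the path at B3LYP-D3(BJ)/def2-SVP in the gas phase.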